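What has to be known before any number here means something? Start with the atoms, as drawn in `C[C:9]#[C:8][CH2:4][O:7][S@:1](=O)c1ccccc1F>>C[C:9](=[C:8]=[CH2:4])[S:1](=O)(c1ccccc1F)=[O:7]`. C9 is an alkyne carbon that carries a methyl group, and its triple-bond partner C8 is joined to the methylene carbon C4. C4 holds O7, and O7 holds S1. Sulfur also bears a second oxygen and a benzene ring, which has a fluorine on the ring carbon next to the one bound to sulfur.

Reading from left to right, C9-S1 forms and C4-O7 breaks. C8-C4 rises to a double bond, and so does O7-S1. C9-C8 is drawn triple on the left and double on the right. The chain S1, O7, C4, C8, C9 counts five atoms, so the reacting atoms form a ring of five atoms at the transition state.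

The step drawn here, read from left to right, is a [2,3] rearrangement of a propargyl sulfinate to an allenyl sulfone.

How high is the saddle point of this step? A sceptic asks at once: high in what, and measured from where? Does the figure move when the kind of energy changes, and by how much?

A convention comes before any figure: what follows is electronic energy at ωB97M-V/def2-TZVP on geometries from B3LYP-D3(BJ)/def2-SVP in the gas phase, with each barrier counted from the reactant at its lowest located minimum, wherever nothing else is named. The climb comes out as a 35.4 kcal/mol barrier in electronic energy above the reactant at its lowest located minimum at ωB97M-V/def2-TZVP//B3LYP-D3(BJ)/def2-SVP in the gas phase.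

What remains once zero-point energy enters? The calculation gives a 33.8 kcal/mol barrier in electronic energy with zero-point energy above the reactant at its lowest located minimum at ωB97M-V/def2-TZVP//B3LYP-D3(BJ)/def2-SVP in the gas phase.

And for enthalpy? Here the step has a 33.6 kcal/mol barrier in enthalpy above the reactant at its lowest located minimum at ωB97M-V/def2-TZVP//B3LYP-D3(BJ)/def2-SVP in the gas phase.

Which free energy is meant, though? The harmonic treatment brings a 34.3 kcal/mol barrier in free energy (harmonic, 1 atm) above the reactant at its lowest located minimum at ωB97M-V/def2-TZVP//B3LYP-D3(BJ)/def2-SVP in the gas phase.

Does the handling of the low modes matter? Treating them after Grimme yields a 34.1 kcal/mol barrier in free energy (low modes after Grimme, 1 atm) above the reactant at its lowest located minimum at ωB97M-V/def2-TZVP//B3LYP-D3(BJ)/def2-SVP in the gas phase.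

One choice is still open. The standard state of a free energy for a dissolved species is the reference concentration at which each species is counted when that free energy is stated. On that reference, the harmonic treatment brings a 34.3 kcal/mol barrier in free energy (harmonic, 1 M) above the reactant at its lowest located minimum at ωB97M-V/def2-TZVP//B3LYP-D3(BJ)/def2-SVP in the gas phase. With the low modes after Grimme, the step shows a 34.1 kcal/mol barrier in free energy (low modes after Grimme, 1 M) above the reactant at its lowest located minimum at ωB97M-V/def2-TZVP//B3LYP-D3(BJ)/def2-SVP in the gas phase.

Where does the step lead?

The step has a -11.4 kcal/mol reaction energy in electronic energy between the minima at the two ends of the path at ωB97M-V/def2-TZVP//B3LYP-D3(BJ)/def2-SVP in the gas phase.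

The path shows a 0.2 kcal/mol reaction energy in electronic energy between the minima at the two ends of the path at B3LYP-D3(BJ)/def2-SVP in the gas phase.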